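Begin with what the forecaster could see, and what not. The forecaster had the structures, the list of changing bonds, the level and the medium, and it had no number from the calculation. You stand where it stood. Look at the step as drawn: `CC[C@@H]1[C@@H](C(=O)OC)[C@:8]2(C)[N:1]=[N:7][C@H:9]1[N:6]=[N:4]2>>CC[C@@H]1[C@@H](C(=O)OC)[C:8](C)=[N:1][N:7]=[CH:9]1.[N:6]#[N:4]`.

The step drawn here, read from left to right, is a retro-Diels-Alder loss of dinitrogen from the bicyclic adduct of an azine and an alkene.

What do you see? Two bridges of two nitrogens each join C8 and C9. C8 carries a methyl group and C9 carries a hydrogen. The two remaining ring carbons carry the ester group and the ethyl group, the ester beside C8 and the ethyl beside C9. Which bonds go? C8-N4 breaks and N6-C9 breaks, and N4 and N6 leave as dinitrogen. In the remaining ring, C8-N1 and C9-N7 rise to double bonds, and N7-N1 drops to a single bond.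

What would someone make of this from the structures alone? The forecaster reasoned that the triple bond of dinitrogen should pay for a great deal, and that the conjugated azine in the ring should add to it. It expected a very exothermic step. The forecaster concluded that such a step should reach its transition state early, with the azo bridge still clearly attached. The forecaster judged that the same pull should keep the barrier down, and that the growing conjugation should already help at the transition state. The forecaster expected both breaking bonds to be stretched, but only so far as an early transition state would allow. The forecaster reasoned that the methyl group on C8 should weaken C8-N4, so that bond should be the longer of the two.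

Now open the calculation, and take the lengths. For this bond the path starts from a C8-N4 distance of 1.48 Å at the reactant end of the path, and the saddle point has a C8-N4 distance of 1.83 Å at the transition state. The forecast of 2.05 Å for C8-N4 is 0.22 Å longer than the calculated value. Across the bridge, the path starts from an N6-C9 distance of 1.47 Å at the reactant end of the path, and the saddle point shows an N6-C9 distance of 1.79 Å at the transition state. The forecast of 1.98 Å for N6-C9 is 0.19 Å longer than the calculated value.

How far have the bonds come at that point? You need a yardstick to read that. The bond orders are of Wiberg's kind, in the IAO basis and the charges are IAO charges, at B3LYP-D3(BJ)/def2-SVP. The saddle point carries a bond order of 0.54 for C8-N4 at the transition state and a bond order of 0.59 for N6-C9. The leaving bridge comes to a bond order of 2.34 for N4-N6. In the ring, the optimised structure has a bond order of 1.27 for C8-N1, a bond order of 1.27 for C9-N7 and a bond order of 1.54 for N7-N1. C8-N4 stands at 44% of its change in bond order, and N6-C9 stands at 40% of its change in bond order. On average the two breaking bonds stand at 42% of their change in bond order. The blind forecast that the transition state would be early does not hold: this is a central transition state.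

Does the path break into parts? Along the path the bonds change in one stage, and along the path C8-N4 and N6-C9 change together.

What about the charges on the atoms of the breaking bonds? The path starts from N4 with a charge of -0.12 e at the reactant end of the path and reaches N4 with a charge of -0.06 e at the transition state. The other nitrogen of the bridge goes from N6 with a charge of -0.10 e at the reactant end of the path to N6 with a charge of -0.04 e at the transition state. On the bridgehead carbons, the reactant has C8 with a charge of 0.16 e at the reactant end of the path and the saddle point has C8 with a charge of 0.17 e at the transition state. The other bridgehead goes from C9 with a charge of 0.01 e at the reactant end of the path to C9 with a charge of 0.02 e at the transition state.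

Energies come next, and you need their ground rules: energies are given in electronic energy at ωB97M-V/def2-TZVP//B3LYP-D3(BJ)/def2-SVP in the gas phase, unless something else is named, and a barrier is counted from the reactant at its lowest located minimum. Across the whole step, the two sides differ by a -35.5 kcal/mol reaction energy in electronic energy between the separate, relaxed molecules of the two sides at ωB97M-V/def2-TZVP//B3LYP-D3(BJ)/def2-SVP in the gas phase.

What does a surrounding medium do to the climb? Going from the gas phase to the SMD (solvation model based on density) continuum model of acetonitrile at B3LYP-D3(BJ)/def2-SVP, in electronic energy, moves the barrier, counted from the reactant at its lowest located minimum, by 0.5 kcal/mol, which counts as about the same. Going from the gas phase to the SMD (solvation model based on density) continuum model of toluene at B3LYP-D3(BJ)/def2-SVP, in electronic energy, moves the barrier, counted from the reactant at its lowest located minimum, by 0.3 kcal/mol, which counts as about the same.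

And how high is the climb across the methods? With the saddle point and the minima on both sides kept as optimised at B3LYP-D3(BJ)/def2-SVP, the barrier in electronic energy above the reactant at its lowest located minimum in the gas phase comes to 9.4 kcal/mol at B3LYP-D3(BJ)/def2-SVP, 11.9 kcal/mol at M06-2X/6-31G(d), 11.0 kcal/mol at M06-2X/def2-TZVP, 12.9 kcal/mol at ωB97X-D/6-311+G(d,p) and 12.4 kcal/mol at ωB97M-V/def2-TZVP. The blind forecast of 13.0 kcal/mol for the barrier in electronic energy above the reactant at its lowest located minimum at ωB97M-V/def2-TZVP//B3LYP-D3(BJ)/def2-SVP in the gas phase lies 0.6 kcal/mol over the calculated value and counts as a hit.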